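Two sigma bonds define this rearrangement of `CO[C:8](=[CH2:9])[O:2][CH2:4][C:7](c1ccoc1)=[CH2:1]`: C9-C1 forms and O2-C4 breaks. The four bonds between them shift in kind. C8-O2 rises to a double bond and C4-C7 rises to a double bond, while C9-C8 drops to a single bond and C7-C1 drops to a single bond. The product is `CO[C:8]([CH2:9][CH2:1][C:7](c1ccoc1)=[CH2:4])=[O:2]`, in which C8 has become the carbon of a methyl ester group and the furyl ring still stands on C7. The reacting atoms C1, C7, C4, O2, C8 and C9 form a ring of six atoms at the transition state, and the optimised saddle point has the chair shape.

Only one molecule is involved, and yet the height of this saddle point remains open on two counts. From which minimum of the reactant is the climb counted? And how does the number depend on the level at which the energy is evaluated on fixed geometries?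

A convention is needed before any energy is quoted: the level is ωB97M-V/def2-TZVP//B3LYP-D3(BJ)/def2-SVP in the gas phase and the energies are given in electronic energy, unless something else is named; a barrier is counted from the reactant at its lowest located minimum. On that convention the calculation gives a barrier of 25.1 kcal/mol in electronic energy above the reactant at its lowest located minimum at ωB97M-V/def2-TZVP//B3LYP-D3(BJ)/def2-SVP in the gas phase.

The starting point comes next. The path that descends from the saddle point toward the reactant ends in a minimum of its own, and from that zero the same saddle point shows a barrier of 21.9 kcal/mol in electronic energy above the minimum at the reactant end of the path at ωB97M-V/def2-TZVP//B3LYP-D3(BJ)/def2-SVP in the gas phase.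

The level of theory is the remaining variable that the calculations cover. With the geometries unchanged, the barrier in electronic energy above the reactant at its lowest located minimum in the gas phase, always with the saddle point and the minima on both sides as optimised at B3LYP-D3(BJ)/def2-SVP, comes to 20.9 kcal/mol at B3LYP-D3(BJ)/def2-SVP, 21.9 kcal/mol at B3LYP/6-31G(d), 26.1 kcal/mol at M06-2X/def2-TZVP, 26.2 kcal/mol at ωB97X-D/def2-SVP and 25.1 kcal/mol at ωB97M-V/def2-TZVP. Each result can be set against the level of the geometry itself. For the other hybrid with the small basis, going from B3LYP-D3(BJ)/def2-SVP to B3LYP/6-31G(d)//B3LYP-D3(BJ)/def2-SVP, in electronic energy in the gas phase, moves the barrier, counted from the reactant at its lowest located minimum, by 0.9 kcal/mol, which counts as about the same (this shift includes the effect of dropping the dispersion correction). For the first of the two remaining comparisons, going from B3LYP-D3(BJ)/def2-SVP to M06-2X/def2-TZVP//B3LYP-D3(BJ)/def2-SVP, in electronic energy in the gas phase, raises the barrier, counted from the reactant at its lowest located minimum, by 5.1 kcal/mol. Finally, going from B3LYP-D3(BJ)/def2-SVP to ωB97X-D/def2-SVP//B3LYP-D3(BJ)/def2-SVP, in electronic energy in the gas phase, raises the barrier, counted from the reactant at its lowest located minimum, by 5.3 kcal/mol.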